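The forecaster thought at once of the ring: six atoms, with two nitrogens side by side and joined by a double bond. The step as drawn is `COC(=O)[C:8]1=[C:4](CC#N)[CH2:2][N:7]=[N:9][CH2:1]1>>COC(=O)[C:8]([C:4](CC#N)=[CH2:2])=[CH2:1].[N:7]#[N:9]`. The step drawn here, read from left to right, is a retro-Diels-Alder loss of dinitrogen from a 3,6-dihydropyridazine to a diene.

What can be read off the drawing? Counting round the ring, the atoms run C8, C4, C2, N7, N9, C1. C8 and C4 are joined by a double bond, C8 bears the ester group and C4 bears the cyanomethyl group. The two methylene carbons complete the ring: C2 is joined to C4 and N7, while C1 is joined to C8 and N9. Going to the products, C2-N7 and C1-N9 break. C2-C4 and C8-C1 rise to double bonds, C4-C8 drops to a single bond, and N9-N7 rises to a triple bond in the departing dinitrogen.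

How high should the climb be? The forecaster reasoned that electrons would move around the ring in one cycle and that a single transition state would connect the two ends. It expected a strong driving force from the release of dinitrogen and from a diene conjugated with the ester group. The forecaster concluded that this driving force and the cyclic electron flow should keep the barrier moderate for a thermal fragmentation.

What should the two breaking bonds look like at the transition state? Both should be clearly stretched and should stop short of separation. The forecaster mistakenly reasoned that the ester group on C8 could stabilise developing electron deficiency or partial radical character at C1, when in fact an ester withdraws electrons and, on the middle carbon of the allyl unit, cannot delocalise a radical at C1. It expected C1-N9 to be the more advanced bond and a little longer than C2-N7. C2-N7 was thought to have only the alkyl-substituted C4 beside it.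

And the look of the transition state as a whole? Bond breaking should be substantial at that point, while the nitrogen-nitrogen bond should still be short of a triple bond and the diene should be only partly formed. The forecaster concluded that the transition state would be central.

Now the calculation, beginning with the energy. Unless something else is named, an energy here is an electronic energy at ωB97M-V/def2-TZVP on geometries from B3LYP-D3(BJ)/def2-SVP in the gas phase, and a barrier is counted from the minimum at the reactant end of the path. Does anything lie between the two ends? The path has a single stage. Across the whole step, the calculation finds a reaction energy in electronic energy between the minima at the two ends of the path at ωB97M-V/def2-TZVP//B3LYP-D3(BJ)/def2-SVP in the gas phase that comes to -36.7 kcal/mol.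

What does a surrounding continuum do to the climb? Going from the gas phase to the SMD (solvation model based on density) continuum model of toluene at B3LYP-D3(BJ)/def2-SVP, in electronic energy, raises the barrier, counted from the reactant at its lowest located minimum, by 1.4 kcal/mol. A second medium comes next. Going from the gas phase to the SMD (solvation model based on density) continuum model of acetonitrile at B3LYP-D3(BJ)/def2-SVP, in electronic energy, raises the barrier, counted from the reactant at its lowest located minimum, by 1.9 kcal/mol.

Now the height of the climb itself, level by level. The barrier in electronic energy above the minimum at the reactant end of the path in the gas phase, always with the saddle point and the minima on both sides as optimised at B3LYP-D3(BJ)/def2-SVP, comes to 10.3 kcal/mol at B3LYP-D3(BJ)/def2-SVP, 10.4 kcal/mol at B3LYP/6-31G(d), 9.6 kcal/mol at B3LYP-D3(BJ)/6-31G(d), 14.3 kcal/mol at ωB97X-D/6-311+G(d,p) and 13.0 kcal/mol at ωB97M-V/def2-TZVP. The blind forecast of 33.0 kcal/mol for the barrier in electronic energy above the minimum at the reactant end of the path at ωB97M-V/def2-TZVP//B3LYP-D3(BJ)/def2-SVP in the gas phase was 20.0 kcal/mol too high.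

How long are the two breaking bonds in the calculation? Take C2-N7. The path opens with C2-N7 at 1.51 Å at the reactant end of the path. It reaches C2-N7 at 1.93 Å at the transition state. The forecast of 2.05 Å for C2-N7 was 0.12 Å too long, which counts as a hit.

The other carbon-nitrogen bond opens with C1-N9 at 1.50 Å at the reactant end of the path. It then stands as C1-N9 at 1.73 Å at the transition state. The forecast of 2.12 Å for C1-N9 was 0.39 Å too long. Side by side, C1-N9 at the transition state, 1.73 Å, is shorter than C2-N7, 1.93 Å. The forecast that C1-N9 would be the longer and more advanced bond does not hold.

That leaves the look of the transition state. Charges are IAO charges and bond orders are Wiberg bond orders in the IAO basis, at B3LYP-D3(BJ)/def2-SVP. The two breaking bonds show a C2-N7 bond order of 0.52 at the transition state and a C1-N9 bond order of 0.65. The carbon framework shows a C2-C4 bond order of 1.34, a C8-C1 bond order of 1.22 and a C4-C8 bond order of 1.45. The nitrogen pair shows an N9-N7 bond order of 2.37. As for progress, C2-N7 has made 45% of its change in bond order, and C1-N9 has made 32% of its change in bond order. On average the two breaking bonds stand at 39% of their change in bond order. The blind forecast that the transition state would be central does not hold: the transition state is early.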